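The bonds I have to make stand in `COC(=O)C[N+:3](=[CH2:9])[O-:7].C1CC1[N:4]=[CH2:2]>>COC(=O)C[N:3]1[CH2:9][CH2:2][N:4](C2CC2)[O:7]1`: C9-C2 forms, and O7-N4 forms. The step drawn here, read from left to right, is a 1,3-dipolar cycloaddition of a nitrone to an imine. This way round is one of two ways in which these two partners could add; calculation alone does not settle which way such partners take in an experiment.

I take the left side atom by atom. N3 is the middle atom of the dipole. It carries the formal positive charge, holds C9 by a double bond, holds O7 by a single bond, and bears the methylene group that leads to the methyl ester. O7 carries the formal negative charge. C9 is a bare methylene end. In the partner, N4 bears the cyclopropyl group and holds C2 by a double bond, and C2 is a methylene end too.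

Now the right side. C9 is joined to C2, and O7 is joined to N4, so a ring closes. I walk round it: N3, C9, C2, N4, O7, and back to N3. That makes five atoms. C9-N3 drops to a single bond. C2-N4 drops to a single bond. The ester arm stays on N3, and the cyclopropyl group stays on N4. The path I follow is endo: the cyclopropyl group on N4 points to the side of N3.

That is all the drawing gives me. For anything further I need the calculation, and I fix its terms now. The setting, unless another is named: electronic energy, B3LYP-D3(BJ)/def2-SVP, the gas phase, with a barrier measured from the complex of the two partners. The charges are IAO charges and the bond orders are of Wiberg's kind, in the IAO basis.

Where does the transition state lie? The transition state is reached at 49% of the stretch of the path in which the bonds change. I look at the two new bonds, C9-C2 and O7-N4, at that point. In the calculation, 49% into the stretch of the path in which the bonds change, the electronic energy at B3LYP-D3(BJ)/def2-SVP in the gas phase stands at 27.3 kcal/mol above the complex of the two partners; C9-C2 is 1.88 Å long (bond order 0.58), O7-N4 is 2.27 Å long (0.31).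

How high is the barrier? The calculation arrives at a barrier that comes to 27.3 kcal/mol above the complex of the two partners, in electronic energy at B3LYP-D3(BJ)/def2-SVP in the gas phase. Right beside it stands a barrier that comes to 31.1 kcal/mol above the complex of the two partners, in electronic energy at ωB97M-V/def2-TZVP//B3LYP-D3(BJ)/def2-SVP in the gas phase.

How far have the bond changes come at the transition state? Judged by how far the bond changes have come at the transition state, 47% on average (under 40% early, over 60% late), the transition state is central; the per cent of the stretch says where it lies on the way, which is another measure. Which of the two new bonds has come further there? C9-C2 is further along than O7-N4 at the transition state.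

Do C9-C2 and O7-N4 change together, or one after the other? Along the path O7-N4 lags behind C9-C2. C9-C2 has made half of its change by 45% of the stretch of the path in which the bonds change, and O7-N4 has made half of its change by 64% of that stretch. The path has a single stage.

I go on along the path and read C9-C2 and O7-N4 again. 99% into the stretch of the path in which the bonds change, the electronic energy at B3LYP-D3(BJ)/def2-SVP in the gas phase stands at 14.9 kcal/mol above the complex of the two partners; C9-C2 is 1.56 Å long (bond order 0.96), O7-N4 is 1.60 Å long (0.81). From the point at 99% of that stretch the energy has 3.3 kcal/mol yet to fall to the minimum at the product end of the path. The calculation gives a reaction energy that comes to 11.6 kcal/mol between the minima at the two ends of the path, in electronic energy at B3LYP-D3(BJ)/def2-SVP in the gas phase.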